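The step as drawn is `Cl[c:8]1o[cH:4][cH:5][cH:3]1.O=C1C=CC(=O)[CH:2]=[C:7]1Br>>O=C1C=CC(=O)[C@H:2]2[C@@H:4]3O[C@@:8](Cl)([CH:3]=[CH:5]3)[C@@:7]12Br`. On the left molecule, C8 carries the chlorine and sits next to the ring oxygen, while C4 carries a hydrogen on the other side of that oxygen. On the right molecule, C7 carries the bromine and C2 a hydrogen, and each of these two carbons is bonded to a carbonyl carbon of the six-membered ring. The step drawn here, read from left to right, is a Diels-Alder reaction. C8-C7 and C4-C2 form as new bonds, so the two carbons with halogens end up joined to each other. C7-C2 drops to a single bond, and C3-C5 rises to a double bond, while C8-C3 and C5-C4 drop to single bonds. The ring oxygen stays on as a bridge between C8 and C4.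

From the structures alone, how hard should this be? The forecaster reasoned that the carbonyl groups on both sides of C7 and C2 would make that double bond a willing partner. The forecaster reasoned that the furan ring would give up its special stability on the way to the transition state. It reasoned that the halogens on C8 and C7 would hinder the bond formation as well. It concluded that the step would not be fast. The forecaster thought that turning two pi bonds into two sigma bonds would pay off overall. It expected that the lost ring stability and the halogens on neighbouring carbons would eat into that gain.

Now the height of the climb. Before any energy, one convention: unless the sentence names something else, read every energy as electronic energy at ωB97M-V/def2-TZVP on geometries from B3LYP-D3(BJ)/def2-SVP in the gas phase and every barrier as measured from the separated molecules. The calculation arrives at a barrier of 17.0 kcal/mol in electronic energy above the separated molecules at ωB97M-V/def2-TZVP//B3LYP-D3(BJ)/def2-SVP in the gas phase for this saddle point. The blind forecast of 18.0 kcal/mol for the barrier in electronic energy above the separated molecules at ωB97M-V/def2-TZVP//B3LYP-D3(BJ)/def2-SVP in the gas phase came out 1.0 kcal/mol too high, which counts as a hit.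

A second starting point is the complex of the two partners. From there the path shows a barrier of 23.9 kcal/mol in electronic energy above the complex of the two partners at ωB97M-V/def2-TZVP//B3LYP-D3(BJ)/def2-SVP in the gas phase. The two starting points can also be compared at the level of the geometries. Counted from the complex of the two partners the barrier in electronic energy at B3LYP-D3(BJ)/def2-SVP in the gas phase is 9.9 kcal/mol higher than counted from the separated molecules. One caution: in a basis of this size each partner borrows the other's basis functions once the two are close, which lowers the complex and the transition state by a few kcal/mol against the separated molecules (basis-set superposition).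

Now keep the geometries and change the method. The barrier in electronic energy above the separated molecules in the gas phase, always with the saddle point and the minima on both sides as optimised at B3LYP-D3(BJ)/def2-SVP, comes to 13.3 kcal/mol at B3LYP-D3(BJ)/def2-SVP, 13.1 kcal/mol at B3LYP-D3(BJ)/6-31G(d), 9.2 kcal/mol at PBE0-D3(BJ)/def2-SVP and 17.0 kcal/mol at ωB97M-V/def2-TZVP. Two of these values can be set against the level of the geometries. With B3LYP-D3(BJ)/def2-SVP as the reference, B3LYP-D3(BJ)/6-31G(d)//B3LYP-D3(BJ)/def2-SVP moves the barrier, counted from the separated molecules, by no more than 0.2 kcal/mol, in electronic energy in the gas phase: the two values count as about the same. Next to it, with B3LYP-D3(BJ)/def2-SVP as the reference, PBE0-D3(BJ)/def2-SVP//B3LYP-D3(BJ)/def2-SVP gives a barrier, counted from the separated molecules, that is 4.1 kcal/mol lower, in electronic energy in the gas phase.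

Where does the step lead? The path ends with a reaction energy of -4.7 kcal/mol in electronic energy between the minima at the two ends of the path at ωB97M-V/def2-TZVP//B3LYP-D3(BJ)/def2-SVP in the gas phase. The same two minima show a reaction energy of 4.0 kcal/mol in electronic energy between the minima at the two ends of the path at B3LYP-D3(BJ)/def2-SVP in the gas phase. The separate molecules show a reaction energy of -11.6 kcal/mol in electronic energy between the separate, relaxed molecules of the two sides at ωB97M-V/def2-TZVP//B3LYP-D3(BJ)/def2-SVP in the gas phase. The blind forecast of -11.0 kcal/mol for the reaction energy in electronic energy between the separate, relaxed molecules of the two sides at ωB97M-V/def2-TZVP//B3LYP-D3(BJ)/def2-SVP in the gas phase came out 0.6 kcal/mol too high, which counts as a hit.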